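`COC(=O)C[C:2]#[N+:7][S-:9].CS[CH:5]=[CH2:1]>>COC(=O)C[C:2]1=[N:7][S:9][CH2:1][C@@H:5]1SC`

`COC(=O)C[C:2]#[N+:7][S-:9].c1coc([CH:5]=[CH2:1])c1>>COC(=O)C[C:2]1=[N:7][S:9][CH2:1][C@H:5]1c1ccco1`

The two reactions drawn here belong to one class: read from left to right, each is a 1,3-dipolar cycloaddition of a nitrile sulfide to an alkene.

The nitrile sulfide is the same in both reactions: a methyl ester, then a methylene carbon, then the chain C2, N7, S9, with a triple bond between C2 and N7, a formal plus charge on N7 and a formal minus charge on S9. The alkene keeps the same frame as well: C1 is a bare methylene end, and C5 is the carbon that carries one hydrogen and one substituent. In both the methylthio member and the 2-furyl member, the ends of the three-atom chain join the ends of the alkene: C2-C5 forms and S9-C1 forms. No bond is drawn as breaking outright. C5-C1 drops to a single bond, and C2-N7 is drawn as a double bond in the product. The one group that differs sits directly on C5, an atom where a new bond forms. In the methylthio member it is a sulfur carrying a methyl group, attached to C5 through that sulfur. In the 2-furyl member it is a furan ring, attached to C5 through the ring carbon next to the ring oxygen. Each product is a five-membered ring of three carbons, one nitrogen and one sulfur. In that ring, C2 carries the ester side chain, N7 is bonded to S9, and C5 holds the varied group.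

For either member a barrier is the height above the separated molecules; no lower barrier is named where the two lie within 1.0 kcal/mol; the numbers compared are electronic energies in the gas phase; both levels use one set of geometries, optimised at B3LYP-D3(BJ)/def2-SVP.

At M06-2X/def2-TZVP the barrier is 11.1 kcal/mol for the methylthio member and 7.1 kcal/mol for the 2-furyl member; the gap is 4.0 kcal/mol, and the lower barrier is the 2-furyl member's.

At ωB97M-V/def2-TZVP, the methylthio member has a barrier of 9.2 kcal/mol and the 2-furyl member one of 5.4 kcal/mol; the gap is 3.8 kcal/mol, and the lower barrier is the 2-furyl member's.

Between M06-2X/def2-TZVP and ωB97M-V/def2-TZVP the two barriers move by -1.9 kcal/mol (the methylthio member) and -1.7 kcal/mol (the 2-furyl member); with its sign, as the 2-furyl member's barrier less the methylthio member's, the gap reads -4.0 kcal/mol and then -3.8 kcal/mol: a move of 0.2 kcal/mol.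

Among 1,039 counted pairs that 586 reactions of the class form, barriers move by 1.3 kcal/mol in the median, gaps by 0.3 kcal/mol, each taken without its sign; in eight of ten pairs the gap moves by 0.5 kcal/mol at most; of the 696 pairs whose gap is called at M06-2X/def2-TZVP, the order at ωB97M-V/def2-TZVP is the same in 641, the reverse in none and too close to call in 55; this pair is one of those counted.

Turning to a further pair of the class, what the gap is at M06-2X/def2-TZVP serves as the estimate at ωB97M-V/def2-TZVP, and eight of ten stay within 0.5 kcal/mol of that; against a gap's 0.3 kcal/mol, a barrier's own median move is 1.3 kcal/mol: twice as much or more; how true either level is lies outside these numbers.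

For this pair the gap's move is 0.2 kcal/mol: within the 0.5 kcal/mol that covers eight cases of ten; and the order stands: the lower barrier is the 2-furyl member's at M06-2X/def2-TZVP and at ωB97M-V/def2-TZVP.

How often such an estimate holds was counted on some computed cases of the class; for further cases it may hold less often.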